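Picture what the forecaster had in hand: two drawn molecules, the drawn product, the list of bonds that change, and the question. What was missing? Every number of the calculation. So let us read the structures as they stand. The whole change is `CO[C:2]1=[CH:9][CH:7]=[CH:5]C1.C[CH:3]=[O:1]>>CO[C@@:2]12C[C@@H:5]([CH:7]=[CH:9]1)[C@@H:3](C)[O:1]2`, and partner A is `CO[C:2]1=[CH:9][CH:7]=[CH:5]C1`, which bears C2, C5, C7 and C9, and partner B is `C[CH:3]=[O:1]`, which bears O1 and C3. Partner A is a five-membered carbon ring with two conjugated double bonds, and the methoxy group stands on C2, at one end of that four-carbon chain. C5 is the other end. Partner B has a carbonyl group, C3 and O1, with a methyl group on C3. Two new bonds are drawn in the product: C5-C3 forms, and C2-O1 forms. A bridged bicyclic ether results.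

How did the reasoning go from there? The forecaster reasoned that the methoxy group feeds electron density into the chain and makes C5 its most nucleophilic carbon. It thought of C3 as the electrophilic end of the carbonyl group and of O1 as the electron-rich end. The contact of C5 with C3 was therefore expected to be the strong one, while the contact of C2 with O1 was expected to be weaker and partly repulsive. From this the forecaster inferred an uneven saddle point, where the carbon-carbon distance would already be fairly short and the carbon-oxygen distance would be much longer. With one bond advanced and the other not, the forecaster judged that the saddle point would be central overall.

And the height of the climb? The forecaster argued that a carbonyl group without an acid activator should be a poor partner, since its pi bond was thought to be strong and the new ether bond was expected to pay back only a small amount. Bringing two molecules into one would add a further cost in free energy, it reasoned. The forecaster thought that the methoxy group and the ring's fixed cis shape would take something off again.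

Now to the optimised saddle point, where the reacting atoms form a ring of six atoms in the endo arrangement. Start with the carbon-carbon contact: you find C5-C3 measuring 1.93 Å at the transition state. On that distance, the forecast of 2.05 Å for C5-C3 is 0.12 Å longer than the calculated value and counts as a hit. What about the oxygen end? There the geometry has C2-O1 measuring 2.16 Å. The forecast of 2.55 Å for C2-O1 is 0.39 Å longer than the calculated value.

How far have the bonds themselves come? One convention is needed before you can ask that: bond orders are Wiberg bond orders in the IAO basis and charges are IAO charges, at B3LYP-D3(BJ)/def2-SVP. By this count, C5-C3 has covered 56% of the way to its product bond order at the transition state, and C2-O1 has covered 28% of the way to its product bond order. Across the pair, the two forming bonds have made 42% of their change in bond order on average. As to where the saddle point lies along the way, the blind forecast that the transition state would be central holds: the saddle point is central.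

That leaves the energy, and here too a convention comes in front: the level is ωB97M-V/def2-TZVP//B3LYP-D3(BJ)/def2-SVP in the gas phase and the energies are given in free energy (low modes after Grimme, 1 atm), unless something else is named; a barrier is counted from the separated molecules. How high is the climb, then? The computed path passes over a 31.0 kcal/mol barrier in free energy (low modes after Grimme, 1 atm) above the separated molecules at ωB97M-V/def2-TZVP//B3LYP-D3(BJ)/def2-SVP in the gas phase. For the height, the blind forecast of 31.0 kcal/mol for the barrier in free energy (low modes after Grimme, 1 atm) above the separated molecules at ωB97M-V/def2-TZVP//B3LYP-D3(BJ)/def2-SVP in the gas phase is exactly the calculated value and counts as a hit.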